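What becomes of the atoms in `Clc1ccccc1-c1ccc[c:6]([N:4]=[N+:1]=[N-:9])[n:5]1>>Clc1ccccc1-c1ccc[c:6]2[n:4][n:1][n:9][n:5]12`, and what barrier does the step carry?

The one bond to be made is N5-N9, and the drawn structures list none as broken. As drawn, from left to right, this step is an azide-tetrazole ring closure.

Start with the reactant. It is a pyridine ring of six atoms, five carbons and the nitrogen N5, and both ring carbons bonded to N5 carry a substituent. C6 bears the azide group, a chain of three nitrogens. N4 is attached to C6, N1 stands in the middle of the chain with a formal plus charge, and N9 stands at its end with a formal minus charge. The other ring carbon bonded to N5 bears a benzene ring through a carbon-carbon bond, and that benzene ring has a chlorine on the carbon next to the link. N5 itself has two ring bonds and carries no substituent.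

Now trace the path from the chain end back to the ring nitrogen. N9 reaches N5 through N1, N4 and C6, so a bond between N9 and N5 closes a ring of five atoms.

The product has that new ring, made of C6, N4, N1, N9 and N5: one carbon and four nitrogens, sharing C6 and N5 with the pyridine ring. N5 now bears three ring bonds, one of them to N9, and the drawn formal charges are gone. C6-N4 gains double-bond character, N1-N4 loses double-bond character, and N1-N9, the outer link of the azide in the reactant, is a bond of the new ring in the product.

Geometries from B3LYP-D3(BJ)/def2-SVP; on them electronic energies in the gas phase, barriers from the reactant at its lowest located minimum. Between B3LYP-D3(BJ)/def2-SVP and B3LYP-D3(BJ)/def2-TZVP this step's barrier moves by -0.3 kcal/mol: from 20.5 kcal/mol to 20.2 kcal/mol. Eight of ten of the 355 steps of its class computed alike show a move between -0.5 kcal/mol and +0.7 kcal/mol, with a median of -0.1 kcal/mol: this step lies inside that span. The class's median move, -0.1 kcal/mol, is small: what counts on a next step of this class computed alike is the allowance: the barrier at B3LYP-D3(BJ)/def2-SVP with the median added came within 0.8 kcal/mol of the barrier at B3LYP-D3(BJ)/def2-TZVP in eight of ten or more of these steps. Tried on this step: 20.4 kcal/mol expected, 20.2 kcal/mol found at B3LYP-D3(BJ)/def2-TZVP: off by 0.2 kcal/mol, inside the allowance.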